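The groups around the reacting atoms can be read from the drawing: `C1C(CCCCC1)CC[N:3](Cc1c2ccc(C#N)cc2[nH]c1)CCCC.O=C([CH2:7][Cl:2])NC>>CCCC[N@+:3](CCC1CCCCCC1)(Cc1c[nH]c2cc(C#N)ccc12)[CH2:7]C(=O)NC.[Cl-:2]`. N3 is a tertiary amine nitrogen. It bears a butyl chain, a chain that ends in a saturated carbon ring, and a methylene joined to an indole with a cyano group. C7 is a methylene between Cl2 and the carbonyl of the methylamide group.

In kind, the step is a displacement of halide from an alkyl halide by a tertiary amine.

Which bonds change? N3-C7 forms and C7-Cl2 breaks. The products are a quaternary ammonium ion, with the positive charge on N3, and chloride.

What should that cost? The forecaster reasoned that two neutral molecules becoming separated charges should make this step costly. It thought the neighbouring carbonyl should activate C7, and it thought the amide hydrogen should stabilise the growing negative charge on the chlorine. The forecaster judged that the large amine should spread the positive charge well. The forecaster argued that the three substituents on the nitrogen should hinder attack at C7. The forecaster concluded that the helping features should bring the barrier below that of small amines with methyl chloride. It expected a late transition state, with the chlorine largely gone. The forecaster reasoned that the activated carbon and the substituted amine should keep N3-C7 somewhat longer than its final length.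

What does the saddle point look like? The computed structure shows N3-C7 measuring 2.05 Å and C7-Cl2 at 2.33 Å at the saddle point. Reactant and product give the scale, with C7-Cl2 at 1.79 Å at the path's start and N3-C7 at 1.53 Å at the path's product end. On the forming bond, the blind guess of 2.00 Å for N3-C7 at the saddle point is 0.05 Å shorter than the calculated value. The forecast of 2.38 Å for C7-Cl2 is 0.05 Å longer than the calculated value.

How far has each bond changed? Charges and Wiberg bond orders are those of GFN2-xTB. The two bonds carry a bond order of 0.36 for N3-C7 at the transition state and a bond order of 0.49 for C7-Cl2.

Which partner gives up charge? The substrate has given up charge at the saddle point, and the chloroacetamide has taken up charge at the transition state.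

How high does the barrier lie? Gas-phase electronic energy is meant, counted from the partners' complex, unless noted.

Both energies and geometries were produced by a neural network potential, OrbMol v2.

The calculation arrives at a 30.0 kcal/mol barrier. The blind guess of 23.0 kcal/mol for the barrier lies 7.0 kcal/mol under the calculated value. The barrier belongs to a single initial conformer. The potential approximates ωB97M-V with def2-TZVPD.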